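In `C/[N:4]=[C:9](C(F)(F)F)/[CH:2]=[CH:6]\[O:3][SiH:5](C)C>>C[N:4](/[C:9](C(F)(F)F)=[CH:2]\[CH:6]=[O:3])[SiH:5](C)C`, the bond to be made is N4-Si5 and the bond to be broken is O3-Si5. The step drawn here, read from left to right, is a 1,5-shift of a silyl group from oxygen to nitrogen. The reactant is an open-chain imine with its carbon-nitrogen double bond at N4-C9. A methyl group stands on N4, and a trifluoromethyl group stands on C9. C9 is joined to C2 of a carbon-carbon double bond, C2-C6, and C6 carries O3, the oxygen of a silyl enol ether. Si5, the silicon on O3, bears one hydrogen and two methyl groups. O3 and N4 are the two ends of a chain that runs through C6, C2 and C9. The product is an open-chain isomer of the reactant, with N4 as a tertiary enamine nitrogen and C6-O3 as the carbonyl of an aldehyde group. On the product side Si5 stands on N4, and O3 has no bond to silicon. Along the chain, N4-C9 drops to a single bond and C9-C2 rises to a double bond. C2-C6 drops to a single bond, and C6-O3 rises to a double bond. In this class one molecule becomes another; a single level serves throughout, B3LYP-D3(BJ)/def2-SVP in the gas phase, for geometries and harmonic frequencies too; both reaction energies are taken between the reactant and the product, each at its lowest located minimum, the reactant side's energy being taken off the product side's; 298.15 K, every species an ideal gas at 1 atm. In electronic energy the reaction energy is 0.3 kcal/mol, in free energy 2.8 kcal/mol: this step's correction comes to +2.5 kcal/mol. Zero-point energy and thermal enthalpy give +0.4 kcal/mol of the correction, the entropy term +2.1 kcal/mol. Taking every class together, over 14,077 computed steps in which one molecule becomes another, none larger than 26 non-hydrogen atoms, around a median of 0.0 kcal/mol, four in five of the corrections lie from -1.7 kcal/mol to +2.8 kcal/mol; so a step of no known class is estimated by its electronic reaction energy unchanged, with 2.8 kcal/mol as the margin. Counting this class alone, 66 steps give a median correction of +1.4 kcal/mol, four in five between +0.3 kcal/mol and +2.5 kcal/mol; this step's own correction lies at the upper end of that range. To estimate the reaction energy in free energy of a further step of this class, add 1.4 kcal/mol to its electronic reaction energy and allow 1.1 kcal/mol, as far as that range reaches from the median; the margins told here describe the correction's spread, not the reaction energy's accuracy. On this step the coarser rule adds nothing: 0.3 kcal/mol against 2.8 kcal/mol computed, 2.5 kcal/mol apart, inside the coarser rule's margin of 2.8 kcal/mol. With the class's median instead, 0.3 kcal/mol plus 1.4 kcal/mol makes 1.7 kcal/mol, 1.1 kcal/mol away from the computed 2.8 kcal/mol, inside the class's margin of 1.1 kcal/mol; on this step the class's rule is the closer of the two.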